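`N#C[C:3]1=[C:7](C#N)[C@@:8]2(c3ccc(Br)cc3)[CH:1]=[CH:5][C@@H:6]1[CH2:11][CH2:4]2`

Which of the bonds among C8, C4, C6 and C11 have to be made or broken in `N#C[C:3]1=[C:7](C#N)[C@@:8]2(c3ccc(Br)cc3)[CH:1]=[CH:5][C@@H:6]1[CH2:11][CH2:4]2>>N#C[c:3]1[c:7](C#N)[c:8](-c2ccc(Br)cc2)[cH:1][cH:5][cH:6]1.[CH2:11]=[CH2:4]`? C8-C4 and C6-C11 break, and no bond forms between atoms that stand apart in the reactant.

As drawn, from left to right, this step is a retro-Diels-Alder loss of an alkene from a bicyclooctadiene to an arene.

What is the reactant? Its skeleton has two bridgehead carbons, C8 and C6, joined by three bridges of two carbons each. One bridge is C7 and C3, drawn with a double bond between them. The second is C1 and C5, also double-bonded. The third is the methylene pair C4 and C11, joined by a single bond, with C4 on C8 and C11 on C6.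

What sits at the reacting atoms? C8 carries a para-bromophenyl group and C6 a hydrogen atom. A cyano group stands on C7, which is bonded to C8, and another on C3, which is bonded to C6. C1 and C5 carry one hydrogen atom each.

What do these atoms become? C11-C4 rises to a double bond, and this pair leaves as ethene. C3, C7, C8, C1, C5 and C6 make up the benzene ring of the other product, with the cyano groups on neighbouring carbons and the bromophenyl group on C8. C8-C7, C8-C1, C3-C6 and C6-C5, drawn single in the reactant, gain double-bond character in that ring. C7-C3 and C5-C1, drawn double in the reactant, become bonds of that ring as well.

The zero of every barrier is the reactant at its lowest located minimum; every structure stays as optimised in the gas phase; a solvent model changes the energy alone; the barriers told here are electronic energies, all at B3LYP-D3(BJ)/def2-SVP. This step's barrier is 28.2 kcal/mol in the gas phase and 27.3 kcal/mol in a conductor-like polarizable continuum model of acetonitrile: the change of medium shifts the barrier by -0.9 kcal/mol. Among the steps counted for the class, 158 in all, the shift of the barrier has -0.7 kcal/mol as its median and -1.2 kcal/mol to -0.1 kcal/mol as the span of eight in ten; this step is one of the counted; it lies within that span. Where a further step of this class comes in, the barrier in the conductor-like model of acetonitrile is estimated as the one in the gas phase less 0.7 kcal/mol; the margin on that is 0.6 kcal/mol, the span's greatest distance from the median; that margin is on the change of medium alone; the margin of this class is larger than half of its median shift (0.6 kcal/mol against 0.7 kcal/mol): in eight of ten counted steps the barrier shifts the same way, by -1.2 kcal/mol at one end and -0.1 kcal/mol at the other. Taking this step as the case, 28.2 kcal/mol less 0.7 kcal/mol is 27.5 kcal/mol, while the conductor-like model of acetonitrile gives 27.3 kcal/mol, so that 0.2 kcal/mol lies between the two, inside the margin; the barrier in the gas phase, left as it is, lies 0.9 kcal/mol from the value computed in the conductor-like model of acetonitrile.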